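In `COC[C:5]1=[CH:6][CH:7]=[CH:3][S:9][C:4]1(C)C` the six-membered ring holds S9 and five carbons. S9 is bonded on one side to C3, a ring CH, and on the other to C4, a saturated ring carbon that carries two methyl groups. C5, next to C4, carries the methoxymethyl group and is joined by a double bond to C6, while C7 is joined by a double bond to C3. The step as drawn is `COC[C:5]1=[CH:6][CH:7]=[CH:3][S:9][C:4]1(C)C>>COC[C:5](/[CH:6]=[CH:7]\[CH:3]=[S:9])=[C:4](C)C`. The step drawn here, read from left to right, is a six-electron ring opening of a 2H-thiopyran, in which the bond from sulfur to the saturated ring carbon breaks, to an open-chain thiocarbonyl compound with a cis middle double bond.

S9-C4 breaks and no new sigma bond forms. As drawn, C4-C5 rises to a double bond, C5-C6 drops to a single bond, C6-C7 rises to a double bond, C7-C3 drops to a single bond and S9-C3 rises to a double bond.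

The forecaster reasoned that the electrons would move in one cyclic array as the ring rotated open. No intermediate should therefore form, and the path should run in one stage through a single transition state. The forecaster judged that the thiocarbonyl group would give back little because of its weak carbon-sulfur pi bond. The opening should therefore cost energy, and the transition state should resemble the product. It reasoned that the two methyl groups on C4 would weaken the breaking bond, while the weak thiocarbonyl group would penalise the opening.

The level is B3LYP-D3(BJ)/def2-SVP in the gas phase, the energies are given in electronic energy and a barrier is counted from the minimum at the reactant end of the path, unless something else is named. Bond orders are Wiberg bond orders in the IAO basis and charges are IAO charges. Taking S9-C4 as the bond to watch, the point at 4% of the stretch of the path in which the bonds change has an electronic energy at B3LYP-D3(BJ)/def2-SVP in the gas phase of 7.7 kcal/mol above the minimum at the reactant end of the path, with 1.99 Å for S9-C4 (bond order 0.89).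

Where does the transition state lie? The transition state is reached at 70% of the stretch of the path in which the bonds change. What does S9-C4 look like there? The point at 70% of the stretch of the path in which the bonds change has an electronic energy at B3LYP-D3(BJ)/def2-SVP in the gas phase of 24.7 kcal/mol above the minimum at the reactant end of the path, with 2.73 Å for S9-C4 (bond order 0.24). As for the position of the saddle point, the blind forecast that the transition state would be late holds: at the transition state the breaking bond stands at 79% of its change in bond order; under 40% counts as early and over 60% as late, so it is late; the per cent of the stretch measures something else, the place on the way. Concerning the shape of the profile, the blind forecast that the path would run in one stage holds: the path has a single stage.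

The saddle point carries a barrier that comes to 32.6 kcal/mol in electronic energy above the minimum at the reactant end of the path at ωB97M-V/def2-TZVP//B3LYP-D3(BJ)/def2-SVP in the gas phase. On the path's own profile the climb shows a barrier that comes to 24.7 kcal/mol in electronic energy above the minimum at the reactant end of the path at B3LYP-D3(BJ)/def2-SVP in the gas phase. The blind forecast of 28.0 kcal/mol for the barrier in electronic energy above the minimum at the reactant end of the path at B3LYP-D3(BJ)/def2-SVP in the gas phase was 3.3 kcal/mol too high.

Beyond the saddle point, attention returns to S9-C4: the point at 99% of the stretch of the path in which the bonds change has an electronic energy at B3LYP-D3(BJ)/def2-SVP in the gas phase of 23.7 kcal/mol above the minimum at the reactant end of the path, with 3.00 Å for S9-C4 (bond order 0.09). The path goes on beyond the point at 99% of that stretch: the energy there is still 2.0 kcal/mol above the minimum at the product end of the path. The calculation gives a reaction energy that comes to 21.7 kcal/mol in electronic energy between the minima at the two ends of the path at B3LYP-D3(BJ)/def2-SVP in the gas phase.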